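In the azoxy compound `C/[N+:9]([O-:7])=[N:8]/c1ccccc1`, N9 carries a methyl group and the oxygen O7 and bears the formal positive charge, O7 bears the formal negative charge, and N8, joined to N9 by a double bond, carries a phenyl group. In the alkyne `C[C:5]#[C:1]C`, C1 and C5 are joined by a triple bond and each carries one methyl group. The product as drawn is `C[N:9]1[O:7][C:1](C)=[C:5](C)[N:8]1c1ccccc1`. Its ring has five members: O7 is bonded to N9, N9 to N8, N8 to C5, C5 to C1, and C1 to O7. Every group of the starting materials is still in place: the methyl group on N9, the phenyl group on N8, and one methyl group each on C1 and C5. Which bonds must change to reach this ring? O7 and N8 are the two ends of the three-atom unit, and C1 and C5 are the two ends of the triple bond. N8-C5 forms and O7-C1 forms, so two new bonds join the two molecules. N8-N9 drops to a single bond, and C5-C1 drops to a double bond. The formal charges on N9 and O7 have no counterpart in the product as drawn, where each nitrogen has three single bonds and O7 has two. Swapping the labels C1 and C5 gives the same drawn product, so the two ends of the alkyne are equivalent as drawn. Both new bonds belong to one reaction step, and at its saddle point the reacting atoms form a ring of five atoms. How high is the barrier to this step?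

No structure was relaxed in a solvent: each number there rests on single points at the gas-phase geometries and is set against the gas phase; energies are electronic, at B3LYP-D3(BJ)/def2-SVP, the barrier counted from the complex of the two partners; 0.5 kcal/mol or less counts as about the same. For this step the calculation gives a barrier of 29.8 kcal/mol in the gas phase. In acetonitrile the conductor-like model raises the barrier by 1.3 kcal/mol and SMD raises it by 1.6 kcal/mol. In toluene the conductor-like model raises the barrier by 0.7 kcal/mol and SMD raises it by 1.0 kcal/mol. Of the two solvents in the conductor-like model, acetonitrile gives the higher barrier, by 0.6 kcal/mol. The charges are IAO charges. The labelled atoms are O7, N8 and N9 of the azoxy unit and C1 and C5 of the alkyne; at them N8-C5 and O7-C1 form, N8-N9 drops to a single bond and C5-C1 drops to a double bond. At the transition state the labelled atoms bear 0.31 e less charge, signs aside, than at the reactant end of the path. In every 100 steps computed alike whose labelled atoms bear over 0.10 e less charge, signs aside, at the transition state, acetonitrile in the conductor-like model lowers the barrier in 31, raises it in 33 and leaves it about the same in 36: this step belongs to the 33 with the higher barrier; in SMD acetonitrile raises this step's barrier.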